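The groups at the reacting atoms can be read straight off the reaction as drawn: `[CH2:1]=[S+:7][O-:8].C/[CH:9]=[CH:4]\c1cccc(C#N)c1>>C[C@@H:9]1[O:8][S:7][CH2:1][C@@H:4]1c1cccc(C#N)c1`. On the alkene, C9 carries a methyl group and one hydrogen. Its partner C4 carries one hydrogen and an aryl ring, and that ring has a cyano group in the meta position relative to the carbon attached to C4. The methyl group and the aryl ring stand cis across the C4-C9 double bond as drawn. The other molecule is small: C1 is a methylene end with two hydrogens, doubly bonded to S7, and S7 is singly bonded to O8. S7 has a formal positive charge and O8 a formal negative one, and neither atom carries any further group. As drawn, from left to right, this step is a 1,3-dipolar cycloaddition of a sulfine (a thiocarbonyl oxide) to an alkene.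

Reading across the arrow, two bonds form. C1-C4 is a new bond between the methylene carbon and the alkene carbon that bears the aryl ring. O8-C9 is a new bond between the oxygen and the alkene carbon that bears the methyl group. C1-S7 drops to a single bond, and C4-C9 drops to a single bond. S7 and O8 are joined by a single line on both sides of the arrow. The formal charges on S7 and O8 are gone in the product, which is a neutral molecule.

The product has a ring of five atoms, and going round it one meets O8, S7, C1, C4 and C9. Sulfur sits between oxygen and the methylene carbon, and in this ring C9 is bonded to O8 while C4 is bonded to C1. The methyl group stays on C9, now the ring carbon next to oxygen. The aryl ring stays on C4, now the ring carbon next to the methylene group, and the cyano group stands outside the ring on that aryl ring, untouched by the bond changes. C4 and C9 each keep their hydrogen and are drawn as stereocentres in the product. At the saddle point the reacting atoms C1, C4, C9, O8 and S7 form a ring of five atoms, endo.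

At B3LYP-D3(BJ)/def2-SVP in the gas phase: electronic energies, counted from the complex of the two partners; a bond's progress is the share made of its change in Wiberg bond order between the path's two ends. 18.3 kcal/mol is the barrier, -33.3 kcal/mol the reaction energy. The saddle point in numbers: C1-C4 2.23 Å (bond order 0.37) and O8-C9 2.19 Å (bond order 0.31). On the mean the two forming bonds have come 35% of their way at the saddle point; the 299 steps of its class computed alike show a median of 37%, eight of ten between 33% and 39%: this step lies inside that span. Cut in two at their median reaction energy, -30.6 kcal/mol, these steps part so: the more downhill half has its saddle points at a median of 36%, the other half at 38%: in this class the bonds have come less far at the saddle points of the more downhill steps; this step is of the more downhill half. Beside two other classes computed alike, from the most downhill on, each with its median reaction energy and the median of how far the bonds have come at its saddle points: a 1,3-dipolar cycloaddition of an azide to an alkyne, 145 steps: -66.6 kcal/mol, 22%; this step's class, 299 steps: -30.6 kcal/mol, 37%; a cheletropic loss of carbon monoxide from a cyclic ketone to a diene, 333 steps: +28.4 kcal/mol, 58%. In this step's class the bonds have come within 4 points of the class's median in eight of ten or more of the steps: so much to allow for on a next step of the class; less far the more downhill that next step is. The def2-SVP basis is too small for the bonds of oxidised sulfur. With the geometries unchanged, a better level, ωB97M-V/def2-TZVP, gives this step a barrier of 25.3 kcal/mol and a reaction energy of -29.2 kcal/mol. At ωB97M-V/def2-TZVP the median reaction energy for this step's class would be about -27 kcal/mol in place of -30.6 kcal/mol.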